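An aldehyde group sits at one end of the carbon chain and a hydroxyl group at the other in the step `C([CH:7]=[O:6])[CH2:9][CH2:3][OH:8]>>[O:8]=[CH2:3].C1[CH:7]([OH:6])[CH2:9]1`. The bonds that change in this step: a carbon-carbon bond forms, a hydrogen-oxygen bond forms, a carbon-carbon bond breaks, a hydrogen-oxygen bond breaks, a carbon-oxygen single bond becomes a double bond and a carbon-oxygen double bond becomes a single bond; the members of its class, steps that start from one molecule, drawn from two public data sets and recomputed here, share this pattern. The class takes in which changing bonds share an atom and leaves out all else in a structure; in size the members go up to 10 non-hydrogen atoms.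

The starting material is an open-chain hydroxy aldehyde with four carbons. C7 is the aldehyde carbon: it carries O6 through a double bond, bears one hydrogen, and is joined to an unlabelled methylene carbon. That methylene is joined to C9, also a methylene, and C9 is joined to C3, the methylene at the end of the chain, which bears the hydroxyl group O8-H8. One methylene carbon stands between C7 and C9 in the chain. O8-H8 breaks and O6-H8 forms, which carries H8 from the hydroxyl oxygen to the aldehyde oxygen. C3-C9 breaks and C9-C7 forms, which gives C9 a new partner. C3-O8 rises to a double bond and C7-O6 drops to a single bond. At the saddle point the reacting atoms form a ring of six atoms. Two molecules come out: formaldehyde, from C3 and O8, and cyclopropanol, whose three-membered ring is closed by the new bond C9-C7 and whose C7 now bears the hydroxyl group O6-H8 and one hydrogen.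

The geometries come from B3LYP-D3(BJ)/def2-SVP; the barriers, electronic energies in the gas phase, count from the minimum at the reactant end of the path. Between B3LYP-D3(BJ)/def2-SVP and ωB97M-V/def2-TZVP this step's barrier moves by +1.8 kcal/mol: from 62.8 kcal/mol to 64.6 kcal/mol. Eight of ten of the 178 steps of its class computed alike show a move between +1.9 kcal/mol and +7.0 kcal/mol, with a median of +4.3 kcal/mol: this step lies under the lower end of that span. The barrier at ωB97M-V/def2-TZVP of a next step computed alike is estimated by its barrier at B3LYP-D3(BJ)/def2-SVP with the class's median added, give or take 2.7 kcal/mol: the sum lay that near in eight of ten or more of the steps counted. If nothing is added, this step's barrier at B3LYP-D3(BJ)/def2-SVP is 1.8 kcal/mol off the one at ωB97M-V/def2-TZVP; the class's median added gives a sum of 67.1 kcal/mol, 2.5 kcal/mol away: within the allowance; for this one step adding the median widens the miss; that allowance is the span's longer side from the median: a step can lie beyond the end nearer the median and within the allowance. This step is itself among the 178 steps counted.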